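`O=[S@@:6]1[O:3][CH2:2][CH:4]=[CH:9][C@H:5]1C1CC1>>O=[S:6]=[O:3].C1CC1/[CH:5]=[CH:9]/[CH:4]=[CH2:2]`

`CC(=O)c1ccc([C@H:5]2[CH:9]=[CH:4][CH2:2][O:3][S@@:6]2=O)cc1>>CC(=O)c1ccc(/[CH:5]=[CH:9]/[CH:4]=[CH2:2])cc1.O=[S:6]=[O:3]`

The two reactions drawn here belong to one class: read from left to right, each is a retro-hetero-Diels-Alder loss of sulfur dioxide from a sultine to a diene.

The single change between the two structures is the group on C5: the cyclopropyl member carries a three-membered carbon ring there, bonded through one of its ring carbons, and the 4-acetylphenyl member carries a benzene ring, bonded through one ring carbon, with an acetyl group on the ring carbon opposite. The rest of the two molecules is the same. Each has a six-membered ring made of S6, O3, C2, C4, C9 and C5. Going round it, S6 is bonded to O3, O3 to the methylene carbon C2, C2 to C4, C4 to C9 by a double bond, C9 to C5, and C5 back to S6. S6 also carries a second oxygen outside the ring, double bonded, and that oxygen stays on sulfur. In both reactions two bonds break: C5-S6 and C2-O3. C9-C4 drops to a single bond. C5-C9 rises to a double bond, C4-C2 rises to a double bond, and O3-S6 rises to a double bond. The changed group therefore sits directly on a reacting atom, one that loses its bond to S6. The products are sulfur dioxide, built from S6, O3 and the second oxygen, and an open-chain diene running C2, C4, C9, C5, with the group at its C5 end.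

The two barriers have the same kind of zero: the reactant at its lowest located minimum; the geometries come from B3LYP-D3(BJ)/def2-SVP for both kinds of energy, the harmonic frequencies from the same level; the barriers are given at B3LYP-D3(BJ)/def2-SVP, in the gas phase, all of them; two barriers that lie 1.0 kcal/mol or less apart count as too close to call; the free energies are for 298.15 K, each molecule taken as an ideal gas at 1 atm.

In electronic energy the barrier is 18.6 kcal/mol for the cyclopropyl member and 17.3 kcal/mol for the 4-acetylphenyl member; the 4-acetylphenyl member's is the lower by 1.3 kcal/mol.

In free energy the calculation gives 16.7 kcal/mol for the cyclopropyl member and 15.3 kcal/mol for the 4-acetylphenyl member; the gap is 1.4 kcal/mol, and the lower barrier is the 4-acetylphenyl member's.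

With the change of the kind of energy the cyclopropyl member's barrier moves by -1.9 kcal/mol and the 4-acetylphenyl member's by -2.0 kcal/mol; the gap between the two, counted as the 4-acetylphenyl member's barrier less the cyclopropyl member's, changes from -1.3 kcal/mol to -1.4 kcal/mol, by 0.1 kcal/mol.

Over 289 counted pairs, made of 249 reactions of this class, the same change of the kind of energy moves a barrier by 1.9 kcal/mol in the median and a pair's gap by 0.3 kcal/mol, sizes without sign; eight of ten gaps move by 0.6 kcal/mol or less; counted over the 148 pairs whose gap is called in electronic energy: the same order in free energy in 138, the other order in none, too close to call in 10; this pair is among those counted.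

Where a further pair of the class comes in, the gap in electronic energy stands for the gap in free energy, give or take 0.6 kcal/mol in eight cases of ten; the barriers themselves move at least twice as far: 1.9 kcal/mol in the median against 0.3 kcal/mol; these numbers leave aside how near the harmonic treatment comes to the truth.

Worked on this pair: a move of 0.1 kcal/mol, within the allowance of 0.6 kcal/mol; the pair's order holds: the 4-acetylphenyl member has the lower barrier in electronic energy and in free energy.

How often such an estimate holds was counted on some computed cases of the class; for further cases it may hold less often.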